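`C[C:2]1=[N:3][C:8](=O)[C:5](C)=N1`

Notes to self on the ring of reacting atoms: C2, N3, C8 and C5 form a ring of four atoms at the saddle point, and every bond that changes lies between these atoms.

The starting structure is `C[C:2]1=[N:3][C:8](=O)[C:5](C)=N1`, a five-membered ring as drawn. In it C2 carries a methyl group and is double-bonded to N3. N3 is bonded to the carbonyl carbon C8, and C8 is bonded to C5. C5 bears the other methyl group and is double-bonded to the unlabelled nitrogen, which links back to C2.

The product is `C[C:2]1([N:3]=[C:8]=O)N=[C:5]1C`. Reading one drawing against the other: C2-C5 forms. C8-C5 breaks. C2-N3 drops to a single bond, and C8-N3 rises to a double bond. The unlabelled nitrogen stays bonded to both C2 and C5, so the new bond closes a three-membered ring as drawn. C8, with its oxygen, leaves the old ring and hangs on C2 through N3, as an isocyanate group. The whole step reads `C[C:2]1=[N:3][C:8](=O)[C:5](C)=N1>>C[C:2]1([N:3]=[C:8]=O)N=[C:5]1C`.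

Convention before any energy: the level is B3LYP-D3(BJ)/def2-SVP in the gas phase and the energies are given in electronic energy, unless something else is named; a barrier is counted from the minimum at the reactant end of the path.

What does this rearrangement cost? The optimised saddle point and minima give a barrier in electronic energy above the minimum at the reactant end of the path at B3LYP-D3(BJ)/def2-SVP in the gas phase that comes to 69.2 kcal/mol. And where does the product end lie? The same structures yield a reaction energy of 21.3 kcal/mol in electronic energy between the minima at the two ends of the path at B3LYP-D3(BJ)/def2-SVP in the gas phase.

How does the number differ once other levels are put on these geometries as single points? Same functional name and same basis set to begin with, only the dispersion correction taken out: that single point has a barrier in electronic energy above the minimum at the reactant end of the path at B3LYP/def2-SVP//B3LYP-D3(BJ)/def2-SVP in the gas phase that comes to 69.1 kcal/mol. For the comparison, in electronic energy in the gas phase, the change from B3LYP-D3(BJ)/def2-SVP to B3LYP/def2-SVP//B3LYP-D3(BJ)/def2-SVP moves the barrier, counted from the minimum at the reactant end of the path, by 0.1 kcal/mol, which counts as about the same. Its product end comes with a reaction energy of 20.7 kcal/mol in electronic energy between the minima at the two ends of the path at B3LYP/def2-SVP//B3LYP-D3(BJ)/def2-SVP in the gas phase.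

Next level, another functional name and another basis set: here I note a barrier in electronic energy above the minimum at the reactant end of the path at M06-2X/def2-TZVP//B3LYP-D3(BJ)/def2-SVP in the gas phase that comes to 69.1 kcal/mol. Against the geometry's own level, in electronic energy in the gas phase, the change from B3LYP-D3(BJ)/def2-SVP to M06-2X/def2-TZVP//B3LYP-D3(BJ)/def2-SVP moves the barrier, counted from the minimum at the reactant end of the path, by 0.1 kcal/mol, which counts as about the same. For the two ends, this single point has a reaction energy of 19.6 kcal/mol in electronic energy between the minima at the two ends of the path at M06-2X/def2-TZVP//B3LYP-D3(BJ)/def2-SVP in the gas phase.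

The remaining level keeps that second basis set: its result is a barrier in electronic energy above the minimum at the reactant end of the path at ωB97M-V/def2-TZVP//B3LYP-D3(BJ)/def2-SVP in the gas phase that comes to 69.8 kcal/mol. The product end is a reaction energy of 23.9 kcal/mol in electronic energy between the minima at the two ends of the path at ωB97M-V/def2-TZVP//B3LYP-D3(BJ)/def2-SVP in the gas phase. As for the shift, in electronic energy in the gas phase, the change from B3LYP-D3(BJ)/def2-SVP to ωB97M-V/def2-TZVP//B3LYP-D3(BJ)/def2-SVP moves the barrier, counted from the minimum at the reactant end of the path, by 0.6 kcal/mol, which counts as about the same.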